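`[CH:9]#[N+:2][O-:4].O=C1CCC[C:1](Cl)=[CH:6]1>>O=C1CCC[C@@:1]2(Cl)[O:4][N:2]=[CH:9][C@@H:6]12`

`Cl[C:9]#[N+:2][O-:4].O=C1CCC[C:1](Cl)=[CH:6]1>>O=C1CCC[C@:1]2(Cl)[O:4][N:2]=[C:9](Cl)[C@H:6]12`

The two reactions shown share their class: either one, taken from left to right as drawn, is a 1,3-dipolar cycloaddition of a nitrile oxide to an alkene.

One atom separates the two reactions: the hydrogen on C9 in the hydrogen member is a chlorine atom in the chloro member. On the left-hand side of each reaction stand two separate molecules. One is the nitrile oxide, a chain of C9, N2 and O4, with a triple bond between C9 and N2, a positive charge on N2 and a negative charge on O4. The other is a six-membered ring ketone whose ring holds the double bond C6-C1, with a chlorine atom on C1 and a hydrogen on C6. On the right-hand side of each stands one molecule. Two bonds are new there: C9-C6 and O4-C1. The bond C6-C1 drops to a single bond, and C9-N2, triple on the left, is a double bond on the right. The formal charges on N2 and O4 are gone. C1, C6, C9, N2 and O4 make a five-membered ring, which shares C6-C1 with the six-membered ring. The changed group sits directly on C9, an atom whose bonds change: at the end of the nitrile oxide on the left, and in the five-membered ring on the right, where C9 is bonded to C6 and N2.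

The structures of reactants and products were optimised once, at B3LYP-D3(BJ)/def2-SVP, and both levels use them; the reaction energies compared are electronic ones, for the gas phase; two reaction energies within 1.0 kcal/mol of each other are too close to call; otherwise the more negative one is named as the lower; right-hand side less left-hand side, taken between the separate, relaxed molecules of the two sides: that is either member's reaction energy.

At B3LYP-D3(BJ)/def2-SVP the hydrogen member shows a reaction energy of -40.0 kcal/mol, the chloro member one of -49.3 kcal/mol; the difference comes to 9.3 kcal/mol, and the lower value belongs to the chloro member.

At B3LYP-D3(BJ)/def2-TZVP the reaction energy of the hydrogen member is -36.0 kcal/mol and that of the chloro member -44.5 kcal/mol; the difference comes to 8.5 kcal/mol, and the lower value belongs to the chloro member.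

Run the chloro member's reaction forwards and the hydrogen member's backwards, on paper: the energy of that exchange is the chloro member's reaction energy less the hydrogen member's.

Between B3LYP-D3(BJ)/def2-SVP and B3LYP-D3(BJ)/def2-TZVP the shifts in reaction energy are +4.0 kcal/mol for the hydrogen member, +4.8 kcal/mol for the chloro member; the difference was -9.3 kcal/mol and becomes -8.5 kcal/mol: a change of 0.8 kcal/mol.

Within the class (865 counted pairs from 961 reactions), a reaction energy shifts by 4.4 kcal/mol in the median, a difference by 0.5 kcal/mol (sizes only); eight in ten differences change by 0.9 kcal/mol at most; ranking is possible at B3LYP-D3(BJ)/def2-SVP for 624 pairs: at B3LYP-D3(BJ)/def2-TZVP the ranking comes out the same in 541, opposite in none, too close to call in 83; that count includes this pair.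

For a pair of the class that was not counted, the difference at B3LYP-D3(BJ)/def2-TZVP can be put equal to the one at B3LYP-D3(BJ)/def2-SVP, a rule that is off by 0.9 kcal/mol or less eight times out of ten; the ranking is kept in 541 of 624 ranked pairs; one reaction energy alone shifts by 4.4 kcal/mol in the median, at least double the 0.5 kcal/mol of a difference; the counts compare one setting with the other and give no verdict on either level.

The rule, applied to this pair, misses by 0.8 kcal/mol, within the 0.9 kcal/mol allowed; the ranking is the same both times: the chloro member lies lower at B3LYP-D3(BJ)/def2-SVP and at B3LYP-D3(BJ)/def2-TZVP.

How often such an estimate holds was counted on some computed cases of the class; for further cases it may hold less often.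

The reaction energies are better taken from ωB97M-V/def2-TZVP, which on the same geometries gives -47.5 kcal/mol for the hydrogen member and -57.3 kcal/mol for the chloro member.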